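`CC(C)/[CH:5]=[S+:1]/[O-:8].Fc1ccccc1[CH:3]=[CH2:6]`

What does replacing the cyclopropyl group on C3 with a 2-fluorophenyl group do to this ring closure?

Look at the ring of five atoms in which the bonds change: C5, S1, O8, C6 and C3. Here is the 2-fluorophenyl reaction as drawn: `CC(C)/[CH:5]=[S+:1]/[O-:8].Fc1ccccc1[CH:3]=[CH2:6]>>CC(C)[C@H:5]1[S:1][O:8][CH2:6][C@@H:3]1c1ccccc1F`. One partner, `CC(C)/[CH:5]=[S+:1]/[O-:8]`, supplies the chain C5, S1 and O8, with a formal positive charge on S1 and a formal negative charge on O8. The other, `Fc1ccccc1[CH:3]=[CH2:6]`, supplies the alkene carbons C3 and C6. C5-C3 forms, O8-C6 forms, and the drawn product `CC(C)[C@H]1SOC[C@@H]1c1ccccc1F` holds the new ring.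

The second reaction uses the same sulfur partner with the alkene `[CH2:6]=[CH:3]C1CC1`. The one change is the group on C3: 2-fluorophenyl in one member, cyclopropyl in the other. That group stands directly on an atom that takes on a new bond, while C6 at the other end of the alkene carries two hydrogens.

Three questions are open. What happens to the barrier when the group is exchanged? Does the change show up at C5-C3, the bond made at C3, or at O8-C6 as well? And where does the step end?

Take the barrier to begin with. The level is ωB97M-V/def2-TZVP//B3LYP-D3(BJ)/def2-SVP in the gas phase and the energies are given in electronic energy, unless something else is named; a barrier is counted from the separated molecules. The members are compared by their exo transition states, and the endo ones are left out. As computed, from the cyclopropyl member to the 2-fluorophenyl member the barrier in electronic energy above the separated molecules at ωB97M-V/def2-TZVP//B3LYP-D3(BJ)/def2-SVP in the gas phase goes down by 4.9 kcal/mol, from 23.4 kcal/mol to 18.5 kcal/mol.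

Now the two transition states, one bond at a time. The group sits on C3, and the bond to look at next is C5-C3. How long is it in each member? In the optimised structures, C5-C3 at the transition state of the 2-fluorophenyl member, 2.32 Å, is longer than that bond at the transition state of the cyclopropyl member, 2.26 Å. For the bond at C6, O8-C6 at the transition state of the 2-fluorophenyl member, 2.01 Å, is shorter than that bond at the transition state of the cyclopropyl member, 2.11 Å.

Lengths are one measure, and bond orders are another. Here, by bond order is meant the Wiberg bond order in the IAO basis, at B3LYP-D3(BJ)/def2-SVP. How much of their change in bond order have the forming bonds made? The mean share of their change in bond order that the two forming bonds have made at the transition state of the cyclopropyl member, 37%, and that at the transition state of the 2-fluorophenyl member, 38%, are about the same. The transition state is early in both members.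

How evenly do the two bonds change? By the calculation, the synchronicity at the transition state of the 2-fluorophenyl member, 0.90, is smaller than that at the transition state of the cyclopropyl member, 0.98. At the transition state of the cyclopropyl member, C5-C3 and O8-C6 are about equally far along.

Turn now to the end of the step, the two products. In the calculation, the reaction energy in electronic energy between the separate, relaxed molecules of the two sides at ωB97M-V/def2-TZVP//B3LYP-D3(BJ)/def2-SVP in the gas phase for the cyclopropyl member, -35.2 kcal/mol, and that for the 2-fluorophenyl member, -35.1 kcal/mol, are about the same.

Which distance at the transition state goes along with the barrier in this pair?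

In this pair the lower barrier in electronic energy above the separated molecules at ωB97M-V/def2-TZVP//B3LYP-D3(BJ)/def2-SVP in the gas phase goes with the shorter O8-C6 distance at the transition state.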